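A: The forecaster saw the drawn structures and the list of changing bonds, and it saw no number of the calculation. The reaction as drawn is `Fc1[c:6](c(-n2cc(-c3cc(c(OC)cc3)OC)nn2)c(c(F)c1)F)[O-:7].[Br:1][CH2:2]C=C>>O(C)c1cc(-c2nnn(-c3[c:6](c(cc(c3F)F)F)[O:7][CH2:2]C=C)c2)ccc1OC.[Br-:1]`.

In kind, the step is a halide displacement at carbon by an aryloxide.

B: What can anyone read off the drawing?

A: In the substrate, O7 carries the negative charge and is bonded to C6 of a ring with three fluorines. The neighbouring ring carbon carries the triazole through nitrogen. In the allyl bromide, C2 is the methylene carbon beside the vinyl group, and it bears Br1. O7-C2 forms and C2-Br1 breaks.

B: How did the forecaster judge the oxygen?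

A: The forecaster reasoned that O7 should be a weak nucleophile for an oxyanion. It argued that the charge would spread into the fluorinated ring. It thought the triazole would withdraw further density. That should mean a larger barrier than a simple alkoxide would face.

B: Did anything pull the other way?

A: It expected the vinyl group to help at C2, and it expected bromide to be a good leaving group. It expected one barrier from balancing these effects.

B: And the two lengths?

A: The forecaster assumed that C2-Br1 would be stretched at the saddle point. It expected O7-C2 to be long there, measured against the bond in the product.

B: So what does the calculation say?

A: The neural network potential OrbMol v2 supplied energies and coordinates. Gas-phase electronic energy is meant, counted from the complex of both partners, if nothing else is said.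

B: How high is the step?

A: The step comes out with a barrier of 15.1 kcal/mol. The blind forecast of 14.0 kcal/mol for the barrier turned out 1.1 kcal/mol too low. The barrier belongs to a single initial conformer.

B: Where has the charge gone?

A: Bond orders (Wiberg) and charges are from GFN2-xTB. The substrate has given up charge at the saddle point, and the allyl bromide has taken up charge at the saddle point.

B: What about the bonds at the transition state?

A: The saddle point shows O7-C2 with a bond order of 0.24 at the saddle point, C2-Br1 with a bond order of 0.50 and C6-O7 with a bond order of 1.37.

B: What are the lengths of the forming bond?

A: The optimised structures give O7-C2 at 1.46 Å in the path's last minimum and O7-C2 measuring 2.08 Å at the transition state. The forecast of 2.00 Å for O7-C2 ended up 0.08 Å too short.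

B: And the bond to bromine?

A: Here the computation yields C2-Br1 of length 1.98 Å at the start of the path and C2-Br1 measuring 2.48 Å at the transition state. The guess of 2.35 Å for C2-Br1 proved 0.13 Å too short. The potential approximates ωB97M-V/def2-TZVPD.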